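How far does this ring have to stretch before the step is over the top? The step as drawn is `C[Si](C)(C)C[C@@H:3]1[CH:5]=[CH:6][S:9]1>>C[Si](C)(C)C/[CH:3]=[CH:5]/[CH:6]=[S:9]`. The step drawn here, read from left to right, is a four-electron ring opening of a 2H-thiete.

Start with the left side. The ring has four members: C3, C5, C6 and S9. Sulfur is bonded to C3 and to C6, and C5 and C6 share the one double bond of the ring. C3 is the saturated ring carbon, and it carries a hydrogen and a trimethylsilylmethyl group, which puts the silicon one carbon away from a reacting atom. C3 is a stereocentre on the left and no longer one on the right. The right side has no ring at all, just an open chain that ends in a carbon-sulfur double bond.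

Comparing the two drawings, S9-C3 breaks. C5-C3 rises to a double bond. S9-C6 rises to a double bond. C6-C5 drops to a single bond. No new bond forms between atoms that started apart.

That leaves plain questions for anyone holding the drawing. How long is S9-C3 at the top of the climb? Have the bonds along the rest of the chain moved by then, or do they wait? Which end of the breaking bond takes up electron density? And what does the whole change cost?

Charges are IAO charges and bond orders are Wiberg bond orders in the IAO basis, at B3LYP-D3(BJ)/def2-SVP. In the optimised ring the calculation has S9-C3 measuring 1.90 Å at the reactant end of the path. The saddle point shows S9-C3 measuring 2.44 Å at the transition state. That same bond retains an S9-C3 bond order of 0.57, and S9-C3 has covered 46% of the way to its product bond order.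

Now the rest of the chain. Around the opening ring, the transition state carries an S9-C6 bond order of 1.29, a C5-C3 bond order of 1.19 and a C6-C5 bond order of 1.67.

Next come the two atoms of the breaking bond. The starting ring holds a charge of 0.07 e on S9 at the reactant end of the path, and the saddle point holds a charge of -0.14 e on S9 at the transition state. Its partner shows a charge of -0.12 e on C3 at the reactant end of the path, then a charge of 0.00 e on C3 at the transition state.

Does the path pause anywhere on the way over? The path has a single stage. And where between the ring and the open chain does the saddle point lie? The transition state is central.

Then the price of the step. Unless the sentence names something else, read every energy as free energy (low modes after Grimme, 1 atm) at ωB97M-V/def2-TZVP on geometries from B3LYP-D3(BJ)/def2-SVP in the gas phase and every barrier as measured from the minimum at the reactant end of the path. Getting the ring open takes a 17.6 kcal/mol barrier above the minimum at the reactant end of the path, in free energy (low modes after Grimme, 1 atm) at ωB97M-V/def2-TZVP//B3LYP-D3(BJ)/def2-SVP in the gas phase.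

Where does the step end? Between the ring and the open chain, the calculation finds a -7.5 kcal/mol reaction energy between the minima at the two ends of the path, in free energy (low modes after Grimme, 1 atm) at ωB97M-V/def2-TZVP//B3LYP-D3(BJ)/def2-SVP in the gas phase.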